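Question: in the reaction `C[CH:1]=[N+:3]=[N-:4].CC[C:5]#[C:9]C(=O)OC>>CC[C:5]1=[C:9](C(=O)OC)[N:4]=[N:3][C@H:1]1C`, which bonds change between which atoms, and what barrier does the step have?

The ring of atoms in which the bonds change has five members at the saddle point: C1, N3, N4, C9 and C5. The step drawn here, read from left to right, is a 1,3-dipolar cycloaddition of a diazo compound to an alkyne.

The diazo compound is diazoethane, `C[CH:1]=[N+:3]=[N-:4]`. Its chain of three atoms runs C1, N3, N4. C1 carries a methyl group and one hydrogen and is doubly bonded to N3. N3 is the central atom of the chain, with a formal positive charge and a double bond to the terminal N4. N4 has a formal negative charge and no other neighbour.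

The alkyne is `CC[C:5]#[C:9]C(=O)OC`, with no hydrogen on either triple-bonded carbon. C5 carries an ethyl group. C9 carries a methyl ester group, attached through its carbonyl carbon.

Two bonds form. The new bond C1-C5 links the carbon end of the chain to the ethyl-bearing carbon of the alkyne. The new bond N4-C9 links the nitrogen end of the chain to the ester-bearing carbon. C1-N3 drops to a single bond, and C5-C9 drops to a double bond. No bond breaks as drawn, and the methyl, ethyl and ester groups keep their own bonds.

The product, `CC[C:5]1=[C:9](C(=O)OC)[N:4]=[N:3][C@H:1]1C`, holds every atom of both reactants in one molecule, with a new ring of five atoms. N3 and N4 carry no formal charge in it. C5 keeps the ethyl group and C9 the ester group, and the ring's carbon-carbon double bond joins these two atoms. C1 bears its methyl group and its hydrogen and is drawn as a stereocentre.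

Both barriers count from the separated molecules, at B3LYP-D3(BJ)/def2-SVP in the gas phase, with geometries and harmonic frequencies of that level; in this class two molecules meet at the saddle point. Added here is the change in zero-point energy, the energy that a molecule's vibrations keep even at absolute zero. This reaction's barrier: 8.4 kcal/mol in electronic energy, 9.6 kcal/mol with zero-point energy; the correction is +1.2 kcal/mol. Four in five of 227 counted reactions of the class show a correction from +0.5 kcal/mol to +1.2 kcal/mol, median +0.8 kcal/mol. For a further reaction of the class: its electronic barrier plus 0.8 kcal/mol, margin 0.4 kcal/mol: enough in at least four of five counted reactions. Here: 8.4 kcal/mol plus 0.8 kcal/mol makes 9.2 kcal/mol, against 9.6 kcal/mol computed: 0.4 kcal/mol apart, inside the margin.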